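`[N-:6]=[N+:8]=[O:7].CN(C)C(=O)[CH:1]=[C:4](C)C`

The drawing puts a dimethylamide group and one hydrogen on C1 of the alkene, and two methyl groups on C4, its other end: `[N-:6]=[N+:8]=[O:7].CN(C)C(=O)[CH:1]=[C:4](C)C>>CN(C)C(=O)[C@H:1]1[N:6]=[N:8][O:7][C:4]1(C)C`. As drawn, from left to right, this step is a 1,3-dipolar cycloaddition of nitrous oxide to an alkene. The left side has two molecules. Nitrous oxide is a chain of three atoms, N6, N8 and O7, with N8 in the middle, drawn with a negative charge on N6 and a positive charge on N8. In the alkene, the carbonyl carbon of the amide is attached directly to C1, and a double bond joins C1 to C4. The right side is one molecule, a neutral five-membered ring of C1, N6, N8, O7 and C4. Two bonds are new there: O7-C4 forms at the carbon with the two methyl groups, and N6-C1 forms at the carbon with the amide. The C4-C1 double bond drops to a single bond, and the O7-N8 bond drops to a single bond. In the ring, C4 has O7 as a neighbour beside its two methyl groups and carries no hydrogen, while C1 has N6 as a neighbour beside the amide group and carries its hydrogen. The drawing gives C1 one definite configuration as a stereocentre. The formal charges of the left side are gone. Only the level of the energy changes: the geometries are those of B3LYP-D3(BJ)/def2-SVP; a reaction energy is the difference between the separate, relaxed molecules of the two sides; electronic energies in the gas phase are used throughout. This step's reaction energy is -7.8 kcal/mol at M06-2X/def2-TZVP and -10.5 kcal/mol at ωB97M-V/def2-TZVP; the shift is -2.7 kcal/mol. Over 152 counted steps of this class, the shift has a median of -2.5 kcal/mol, eight of ten from -3.0 kcal/mol to -1.8 kcal/mol; this step is among those counted and lies inside that span. For a further step in this class, take 2.5 kcal/mol off its reaction energy at M06-2X/def2-TZVP to estimate the one at ωB97M-V/def2-TZVP; the margin is 0.7 kcal/mol (how far the span above reaches from its median); that margin is on the change of level alone. Applied to this step, the rule turns -7.8 kcal/mol into -10.3 kcal/mol (less 2.5 kcal/mol); at ωB97M-V/def2-TZVP the calculation gives -10.5 kcal/mol, 0.2 kcal/mol away, inside the margin.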